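The step in question is `Cl[C:4]1=[CH:9]C[CH:8]=[CH:5]1.C/[N:3]=[CH:1]/C1CCC1>>C[N:3]1[C@@H:8]2C[C@@H:9]([C:4](Cl)=[CH:5]2)[C@H:1]1C1CCC1`. Two new bonds have to be made, C9-C1 and C8-N3. C9 and C8 are the ends of the unit C9, C4, C5, C8 in the five-membered carbon ring, which carries chlorine on C4; C1 and N3 are the two atoms of the carbon-nitrogen double bond, with the cyclobutyl group on C1 and the methyl group on N3. In the same step C9-C4, C5-C8 and C1-N3 each drops to a single bond, and C4-C5 rises to a double bond. As drawn, from left to right, this step is a hetero-Diels-Alder reaction of a diene with a heterodienophile. At the saddle point the reacting atoms form a ring of six atoms, and the shape is endo, with cyclobutyl as the reference group.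

The saddle point and the minima on both sides were optimised at B3LYP-D3(BJ)/def2-SVP, and each other level below is a single point on those geometries. How high is the barrier at the geometry's own level, and how far does the number differ at the others? What does the reaction energy come to at each? Energies are given in electronic energy at B3LYP-D3(BJ)/def2-SVP in the gas phase and a barrier is counted from the separated molecules, unless something else is named.

The calculation finds a barrier that comes to 19.8 kcal/mol above the separated molecules, in electronic energy at B3LYP-D3(BJ)/def2-SVP in the gas phase. The overall change of the step is a reaction energy that comes to -16.7 kcal/mol between the separate, relaxed molecules of the two sides, in electronic energy at B3LYP-D3(BJ)/def2-SVP in the gas phase. What does the dispersion term contribute to the barrier? At B3LYP-D3(BJ)/def2-SVP, in electronic energy, the D3(BJ) dispersion term lowers the barrier, counted from the separated molecules, by 11.7 kcal/mol. Removing that term leaves a barrier that comes to 31.5 kcal/mol above the separated molecules, in electronic energy at B3LYP/def2-SVP//B3LYP-D3(BJ)/def2-SVP in the gas phase. The same single point carries a reaction energy that comes to -4.6 kcal/mol between the separate, relaxed molecules of the two sides, in electronic energy at B3LYP/def2-SVP//B3LYP-D3(BJ)/def2-SVP in the gas phase.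

The remaining four levels differ from the geometry's own in both functional and basis set. M06-2X/6-311+G(d,p) has a basis set of its own among them, and it comes next. That single point yields a barrier that comes to 22.9 kcal/mol above the separated molecules, in electronic energy at M06-2X/6-311+G(d,p)//B3LYP-D3(BJ)/def2-SVP in the gas phase, alongside a reaction energy that comes to -18.1 kcal/mol between the separate, relaxed molecules of the two sides, in electronic energy at M06-2X/6-311+G(d,p)//B3LYP-D3(BJ)/def2-SVP in the gas phase. With B3LYP-D3(BJ)/def2-SVP as the reference, M06-2X/6-311+G(d,p)//B3LYP-D3(BJ)/def2-SVP gives a barrier, counted from the separated molecules, that is 3.1 kcal/mol higher, in electronic energy in the gas phase.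

Three levels share one basis set: PBE0-D3(BJ)/def2-TZVP, ωB97M-V/def2-TZVP and ωB97X-D/def2-TZVP, taken here in that order. The opening one of the three yields a barrier that comes to 21.0 kcal/mol above the separated molecules, in electronic energy at PBE0-D3(BJ)/def2-TZVP//B3LYP-D3(BJ)/def2-SVP in the gas phase, alongside a reaction energy that comes to -18.9 kcal/mol between the separate, relaxed molecules of the two sides, in electronic energy at PBE0-D3(BJ)/def2-TZVP//B3LYP-D3(BJ)/def2-SVP in the gas phase. With B3LYP-D3(BJ)/def2-SVP as the reference, PBE0-D3(BJ)/def2-TZVP//B3LYP-D3(BJ)/def2-SVP gives a barrier, counted from the separated molecules, that is 1.2 kcal/mol higher, in electronic energy in the gas phase. The second of the three yields a barrier that comes to 25.0 kcal/mol above the separated molecules, in electronic energy at ωB97M-V/def2-TZVP//B3LYP-D3(BJ)/def2-SVP in the gas phase, alongside a reaction energy that comes to -17.4 kcal/mol between the separate, relaxed molecules of the two sides, in electronic energy at ωB97M-V/def2-TZVP//B3LYP-D3(BJ)/def2-SVP in the gas phase. With B3LYP-D3(BJ)/def2-SVP as the reference, ωB97M-V/def2-TZVP//B3LYP-D3(BJ)/def2-SVP gives a barrier, counted from the separated molecules, that is 5.2 kcal/mol higher, in electronic energy in the gas phase. The third yields a barrier that comes to 27.4 kcal/mol above the separated molecules, in electronic energy at ωB97X-D/def2-TZVP//B3LYP-D3(BJ)/def2-SVP in the gas phase, alongside a reaction energy that comes to -15.8 kcal/mol between the separate, relaxed molecules of the two sides, in electronic energy at ωB97X-D/def2-TZVP//B3LYP-D3(BJ)/def2-SVP in the gas phase. With B3LYP-D3(BJ)/def2-SVP as the reference, ωB97X-D/def2-TZVP//B3LYP-D3(BJ)/def2-SVP gives a barrier, counted from the separated molecules, that is 7.6 kcal/mol higher, in electronic energy in the gas phase.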